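Which bonds have to be made and broken in `[H]/[N:2]=[CH:5]\C.C=[CH:8][C:7](C)(C)[NH2:6]>>C[C:7](C)=[NH:6].C=[CH:8][CH:5](C)[NH2:2]`?

In this step a carbon-carbon bond forms, a hydrogen-nitrogen bond forms, a carbon-carbon bond breaks, a hydrogen-nitrogen bond breaks, a carbon-nitrogen single bond becomes a double bond and a carbon-nitrogen double bond becomes a single bond; the steps of its class, steps that start from two molecules, taken from a public data set and computed anew, all share this pattern of bonds between the same elements. Of a structure only the changing bonds, and which of them have an atom in common, decide on membership; 10 non-hydrogen atoms is the largest member's size.

Let us name them by label. C8-C5 and H6-N2 are the two bonds to make; C7-C8 and N6-H6 are the two to break. Now read the two molecules in turn. One partner is an imine: N2 carries one hydrogen and a double bond to C5, and C5 carries one hydrogen and a methyl group. The other partner is a primary amine with an alkene beside it. C7 carries two methyl groups, the amino nitrogen N6 and the alkene carbon C8. N6 carries two hydrogens, and one of them is H6. C8 carries one hydrogen and a double bond to a methylene end. C7-N6 rises to a double bond, and C5-N2 drops to a single bond. At the saddle point, the reacting atoms C5, N2, H6, N6, C7 and C8 form a ring of six atoms. The products are a new amine and a new imine. In the amine, C5 bears C8 and N2 now carries two hydrogens. In the imine, C7 bears a double bond to N6, and N6 carries one hydrogen.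

Both barriers count from the separated molecules, at B3LYP-D3(BJ)/def2-SVP in the gas phase, with geometries and harmonic frequencies of that level; in this class two molecules meet at the saddle point. A barrier with zero-point energy is the electronic barrier plus the change in the energy that vibrations retain at absolute zero. -1.3 kcal/mol: that is the correction of this step, whose barrier is 51.9 kcal/mol in electronic energy and 50.6 kcal/mol with zero-point energy. Over 91 counted steps of the class: a median correction of -1.6 kcal/mol, -3.0 kcal/mol to -0.1 kcal/mol for four in five; this step's correction lies inside that range. On a further step of the class take 1.6 kcal/mol off the electronic barrier and keep a margin of 1.5 kcal/mol: that held in at least four of five counted steps. Here: 51.9 kcal/mol less 1.6 kcal/mol leaves 50.3 kcal/mol, against 50.6 kcal/mol computed: 0.3 kcal/mol apart, inside the margin. This step's electronic barrier is better taken from ωB97M-V/def2-TZVP, which on the same geometries gives 64.4 kcal/mol.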